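`CC(=O)c1ccc([C:4]2=[CH:5][C@@H:1]3O[C@H:6]2[CH:8]=[CH:9]3)cc1>>CC(=O)c1ccc([C:4]#[CH:5])cc1.o1[cH:1][cH:9][cH:8][cH:6]1`

`F[C:4]1=[CH:5][C@H:1]2O[C@@H:6]1[CH:8]=[CH:9]2>>F[C:4]#[CH:5].o1[cH:1][cH:9][cH:8][cH:6]1`

The two reactions drawn here belong to one class: read from left to right, each is a retro-Diels-Alder loss of an alkyne from a 7-oxanorbornadiene to a furan.

The single change between the two structures is the group on C4: the 4-acetylphenyl member carries a benzene ring there, with an acetyl group at the ring position opposite the attachment, and the fluoro member carries a fluorine atom. The remaining skeleton is the same in both reactants. C4 and C5 are joined by a double bond, as are C8 and C9. C1 and C6 are bridgehead carbons, each bearing one hydrogen and linked to each other through the bridging oxygen. C1 is also bonded to C5 and C9, and C6 to C4 and C8.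

In both members, C1-C5 and C6-C4 break, and no bond forms between atoms that were unbonded in the reactant. As drawn, C4-C5 becomes a triple bond, C9-C8 drops to a single bond, and C1-C9 and C8-C6 each rise to a double bond. The changed group therefore stands directly on a reacting atom: C4 is the carbon that loses its bond to C6. C5 carries a hydrogen in both members.

The oxygen stays bonded to C1 and C6, and these two carbons, C9 and C8 make up the furan, the same product in both reactions. The second product is the alkyne of C4 and C5, which keeps the group on C4: a terminal alkyne on the acetyl-bearing benzene ring in the 4-acetylphenyl member, and fluoroacetylene in the fluoro member.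

The numbers compared are barriers at B3LYP-D3(BJ)/def2-SVP in the gas phase; no structure is optimised anew for the other kind of energy: geometries and harmonic frequencies are those of B3LYP-D3(BJ)/def2-SVP; both members' barriers are counted from the reactant at its lowest located minimum; gaps of 1.0 kcal/mol or less are left uncalled; a free energy here means 298.15 K and an ideal gas at 1 atm for every molecule.

In electronic energy, the 4-acetylphenyl member has a barrier of 34.4 kcal/mol and the fluoro member one of 43.5 kcal/mol; between the two lies a gap of 9.1 kcal/mol, the 4-acetylphenyl member being the lower.

The 4-acetylphenyl member comes to a barrier of 30.4 kcal/mol in free energy, the fluoro member to one of 39.8 kcal/mol, a gap of 9.4 kcal/mol with the 4-acetylphenyl member as the lower.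

With the change of the kind of energy the 4-acetylphenyl member's barrier moves by -4.0 kcal/mol and the fluoro member's by -3.7 kcal/mol; the gap, the fluoro member's barrier less the 4-acetylphenyl member's, goes from +9.1 kcal/mol to +9.4 kcal/mol: a move of 0.3 kcal/mol.

Over 202 counted pairs, made of 157 reactions of this class, a barrier's move has a median size of 3.7 kcal/mol, a gap's move one of 0.2 kcal/mol, and eight of ten gaps move by no more than 0.5 kcal/mol; among the 95 pairs with a called gap in electronic energy the order is the same in free energy for 82, the other way round for none and too close to call for 13; the count takes in this pair too.

Where a further pair of the class comes in, the estimate of the gap in free energy is the gap in electronic energy, to within 0.5 kcal/mol in eight cases of ten; against a gap's 0.2 kcal/mol, a barrier's own median move is 3.7 kcal/mol: twice as much or more; what is counted is what the change of the kind of energy does to a pair's gap, not the error of the harmonic treatment.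

For this pair the gap's move is 0.3 kcal/mol: within the 0.5 kcal/mol that covers eight cases of ten; the pair's order holds: the 4-acetylphenyl member has the lower barrier in electronic energy and in free energy.

How often such an estimate holds was counted on some computed cases of the class; for further cases it may hold less often.

The electronic barriers are better taken from ωB97M-V/def2-TZVP, which on the same geometries gives 42.0 kcal/mol for the 4-acetylphenyl member and 50.0 kcal/mol for the fluoro member.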